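Two bonds are at issue in `C[Se@@:2](=[O:9])[CH2:8]/[CH:3]=[CH:1]/c1ccccc1F>>C[Se:2][O:9][C@@H:1](c1ccccc1F)[CH:3]=[CH2:8]`: C1-O9 and C8-Se2.

As drawn, from left to right, this step is a [2,3]-sigmatropic rearrangement of an allylic sulfoxide or selenoxide (the Mislow-Evans type).

What is the molecule on the left? Se2 carries three groups as drawn: a methyl group, the oxygen O9 on a double bond, and the methylene carbon C8. From C8 the chain runs to C3, and C3 is joined to C1 by a double bond, drawn trans. Se2 is drawn as a stereocentre, and C1 in this molecule is none.

What is the molecule on the right? Se2 keeps its methyl group, and its one other bond is a single bond to O9. O9 links Se2 to C1. C1 now carries O9, a hydrogen, an aryl ring and C3, and it is drawn as a stereocentre. C3 carries one hydrogen and is joined by a double bond to C8, which ends the chain as a terminal methylene group.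

Which bonds change between the two? C1-O9 forms: the oxygen on selenium gains a bond to the other end of the three-carbon chain. C8-Se2 breaks: the chain loses its link to selenium at the methylene end. That makes one bond formed and one broken. The remaining three change order. C3-C8 rises to a double bond, C1-C3 drops to a single bond, and Se2-O9 drops to a single bond. O9 stays on Se2 throughout.

What does the step bear at the reacting atoms beyond these bonds? C1 carries the aryl ring, a benzene ring with a fluorine on the carbon next to the point of attachment, and one hydrogen. C3 has a single hydrogen and C8 has two, with no other group on either. Se2 has its methyl group, and O9 has no further group.

Which atoms make up the reacting core? At the saddle point the reacting atoms form a ring of five atoms: Se2, O9, C1, C3 and C8.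

How far have C1-O9 and C8-Se2 come at that saddle point?

Energies are electronic, at B3LYP-D3(BJ)/def2-SVP in the gas phase, counted from the minimum at the reactant end of the path; how far a bond has come means the share made of its change in Wiberg bond order between the path's two ends. The step has a barrier of 8.0 kcal/mol and a reaction energy of -11.9 kcal/mol. At the saddle point C1-O9 measures 2.11 Å (bond order 0.33) and C8-Se2 measures 2.61 Å (bond order 0.34).

The 43 steps of its class, computed alike, have a median of 45% for how far the two forming and breaking bonds have come at the saddle point, and eight of ten lie between 39% and 48%; here it is 44% on the mean: this step lies inside that span. Of these steps the half with a reaction energy of -10.6 kcal/mol or under has its saddle points at a median of 42%, the other half at 47%: in this class the bonds have come less far at the saddle points of the more downhill steps; this step is of the more downhill half. Its class beside two others computed alike, in the order of their median reaction energies; each gives that median and the median of how far the bonds have come at the saddle points: a retro-Diels-Alder loss of dinitrogen from the bicyclic adduct of an azine and an alkene, 208 steps: -35.3 kcal/mol, 39%; this step's class, 43 steps: -10.6 kcal/mol, 45%; a four-centre elimination of a hydrogen halide, 30 steps: +14.2 kcal/mol, 50%. A next step of this step's class has 6 points to allow for around the class's median: eight of ten or more of its steps keep within that; less far the more downhill that next step is. B3LYP-D3(BJ)/def2-SVP puts this step's barrier too low: on the same geometries ωB97M-V/def2-TZVP gives 16.3 kcal/mol. At ωB97M-V/def2-TZVP the median reaction energy for this step's class would be about -2 kcal/mol in place of -10.6 kcal/mol.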